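The step as drawn, with its reacting atoms labelled, is `O=C1CC[N+:3](=[CH2:6])[N-:9]1.CN(C)C(=O)[C:2]#[CH:8]>>CN(C)C(=O)[C:2]1=[CH:8][N:9]2C(=O)CC[N:3]2[CH2:6]1`. As drawn, from left to right, this step is a 1,3-dipolar cycloaddition of an azomethine imine to an alkyne. On the left stands `[CH2:6]=[N+:3]1CCC(=O)[N-:9]1`, where C6 is a methylene end joined by a double bond to N3, the atom with the formal positive charge. N9 carries the formal negative charge and has a carbonyl group directly attached. These two nitrogens are neighbours in a five-membered ring that also holds the carbonyl carbon. The partner, `[CH:8]#[C:2]C(=O)N(C)C`, is a terminal alkyne: C2 bears a dimethylamide group through its carbonyl carbon, and C8 bears a hydrogen. The right side holds one molecule, `CN(C)C(=O)[C:2]1=[CH:8][N:9]2C(=O)CC[N:3]2[CH2:6]1`, which has no formal charges and contains two five-membered rings sharing a nitrogen-nitrogen bond. Two bonds are new on the product side. C6-C2 joins the methylene end to the alkyne carbon with the dimethylamide group, and N9-C8 joins the formally negative nitrogen to the alkyne carbon with the hydrogen. C6-N3 drops to a single bond, and the double bond between these atoms is gone. C2-C8 is drawn as a triple bond in the alkyne and as a double bond in the product. The new ring is made up of C2, C8, N9, N3 and C6. Throughout this class two molecules become one; both reaction energies are differences between the separate, relaxed molecules of the two sides, product side less reactant side; the level is B3LYP-D3(BJ)/def2-SVP in the gas phase, for geometries and harmonic frequencies too; each species counts as an ideal gas at 1 atm, 298.15 K. This step's reaction energy is -64.4 kcal/mol in electronic energy and -45.4 kcal/mol in free energy: a correction of +19.0 kcal/mol. By itself the entropy term is +15.3 kcal/mol: of two molecules' translation and rotation only one molecule's is left in the product; zero-point energy and thermal enthalpy make up the other +3.7 kcal/mol of the correction. Taking every class together, over 22,021 computed steps in which two molecules become one, none larger than 28 non-hydrogen atoms, the correction has a median of +18.1 kcal/mol, and four in five lie between +16.1 kcal/mol and +19.7 kcal/mol; where no class is known, add 18.1 kcal/mol to the electronic reaction energy and keep a margin of 2.0 kcal/mol. That count is mostly of cycloadditions, though, and a whole class of any kind can lie outside its margin, often at about 15 kcal/mol. For the 137 steps counted in this class alone the correction has a median of +18.1 kcal/mol and spans +16.6 kcal/mol to +19.4 kcal/mol in four cases of five; this step's own correction lies inside that range. With the class known, add 18.1 kcal/mol to a further step's electronic reaction energy to get the one in free energy, with a margin of 1.5 kcal/mol (how far that range reaches from its median); neither margin says how accurate a reaction energy is at this level: each measures the spread of the correction. For this step the coarser estimate is -46.3 kcal/mol, the computed value -45.4 kcal/mol: 0.9 kcal/mol away, inside the coarser rule's margin of 2.0 kcal/mol. By the class's median, -64.4 kcal/mol plus 18.1 kcal/mol, the estimate for this step is -46.3 kcal/mol: a gap of 0.9 kcal/mol to the computed -45.4 kcal/mol, inside the class's margin of 1.5 kcal/mol; here the two rules come equally near.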